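`C=C/[CH:2]=[N+:8](/C)[O-:6].C[N:9]=[CH2:3]`

A vinyl group and a single hydrogen sit on C2 of the nitrone `C=C/[CH:2]=[N+:8](/C)[O-:6]`. The same carbon is joined by a double bond to N8, which carries a methyl group and the oxygen O6. The drawing places a positive formal charge on N8 and a negative one on O6. In the imine `C[N:9]=[CH2:3]`, N9 bears a methyl group and is joined by a double bond to C3, a methylene end with two hydrogens. The step as drawn is `C=C/[CH:2]=[N+:8](/C)[O-:6].C[N:9]=[CH2:3]>>C=C[C@@H:2]1[N:8](C)[O:6][CH2:3][N:9]1C`. The step drawn here, read from left to right, is a 1,3-dipolar cycloaddition of a nitrone to an imine.

The nitrone enters through the three-atom chain of C2, N8 and O6, and the imine through the two atoms N9 and C3. The two ends of the chain, C2 and O6, are the atoms that find new partners. Two bonds form: C2-N9 joins the carbon end of the nitrone to the nitrogen of the imine, and O6-C3 joins the oxygen end to the methylene carbon. In the same step, C2-N8 drops to a single bond, and N9-C3 drops to a single bond. The vinyl double bond and the two methyl groups stay as drawn.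

What is new in the product `C=C[C@H:2]1[N:9](C)[CH2:3][O:6][N:8]1C` is a five-membered ring of one oxygen, two nitrogens and two carbons, with no formal charges. C2 is now a stereocentre that bears the vinyl group, one hydrogen and both ring nitrogens, and C3 is a ring methylene between O6 and N9.

On geometries from B3LYP-D3(BJ)/def2-SVP throughout: electronic energies in the gas phase, with barriers from the separated molecules. This step's numbers are for its exo transition state, which lies above the endo one. +2.2 kcal/mol: by so much this step's barrier moves from B3LYP-D3(BJ)/def2-SVP, 14.9 kcal/mol, to ωB97M-V/def2-TZVP, 17.1 kcal/mol. Of its class 47 steps are computed alike: for them that move has a median of +3.1 kcal/mol, and eight of ten lie between +2.1 kcal/mol and +4.1 kcal/mol: this step lies inside that span. For a next step of this class computed alike: add the class's median to the barrier at B3LYP-D3(BJ)/def2-SVP and allow for 1.0 kcal/mol: in eight of ten or more of these steps the sum lay that near the barrier at ωB97M-V/def2-TZVP. For this step too the sum came within the allowance: 18.0 kcal/mol, 0.9 kcal/mol from its barrier at ωB97M-V/def2-TZVP; with nothing added the two barriers lie 2.2 kcal/mol apart; this step is itself among the 47 steps counted.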